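`C=C1[CH-:7][C@@H:2](N)[N+:5]1=C`

How far must the C2-N5 bond of a four-membered ring give way before the ring opens, and what does that cost? The case is `C=C1[CH-:7][C@@H:2](N)[N+:5]1=C>>C=C(/[CH:7]=[CH:2]/N)[N:5]=C`. As drawn, the reactant `C=C1[CH-:7][C@@H:2](N)[N+:5]1=C` holds a ring of three carbons and one nitrogen. N5 is written as an iminium nitrogen with an exocyclic methylene group and a formal positive charge. C7 is written as a carbanion, and C2, which lies between C7 and N5, carries an amino group. The remaining ring carbon bears a second exocyclic methylene group.

The product `C=[N:5]C(=C)/[CH:7]=[CH:2]/N` is an open chain. The C2-N5 bond breaks, and C7-C2 rises to a double bond. Both formal charges vanish from the drawing, and N5 is left as a neutral imine nitrogen. No new sigma bond appears in this step.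

Three questions are open. How stretched is the breaking bond at the saddle point? Does the C7-C2 bond respond at that stage? Does charge move between C2 and N5 while the bond gives way?

On the geometry, the optimised structures have C2-N5 measuring 1.57 Å at the reactant end of the path and C2-N5 measuring 1.74 Å at the transition state. For what comes next, by bond order is meant the Wiberg bond order in the IAO basis, by charge the IAO charge. The saddle point shows a C2-N5 bond order of 0.61 at the transition state and a C7-C2 bond order of 1.09. On this scale, C2-N5 has made 24% of its change in bond order. As to sequence, along the path the bonds change in one stage.

The charges address the third question. For the carbon, the analysis assigns 0.12 e on C2 at the reactant end of the path and 0.13 e on C2 at the transition state. For the nitrogen, the corresponding values are 0.01 e on N5 at the reactant end of the path and -0.05 e on N5 at the transition state.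

The stationary point is characterised by a single imaginary frequency of 270i cm-1. In its place between the two minima, this is an early transition state.

Only the energies remain, and for these a convention is needed: the level is B3LYP-D3(BJ)/def2-SVP in the gas phase and the energies are given in electronic energy, unless something else is named; a barrier is counted from the minimum at the reactant end of the path. The calculation gives a barrier in electronic energy above the minimum at the reactant end of the path at B3LYP-D3(BJ)/def2-SVP in the gas phase that comes to 1.1 kcal/mol. The open chain is reached with a reaction energy in electronic energy between the minima at the two ends of the path at B3LYP-D3(BJ)/def2-SVP in the gas phase that comes to -52.5 kcal/mol.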